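Which bonds change in the step `C[C:3](=[O:6])[N:8](C)[CH:5]=O>>C/[C:3]([O:6][CH:5]=O)=[N:8]\C`, and how does its barrier stand among the steps of its class? N8 carries three groups as drawn: a methyl group, the acetyl carbon C3 and the formyl carbon C5. A carbon-oxygen bond forms, a carbon-nitrogen bond breaks, a carbon-nitrogen single bond becomes a double bond and a carbon-oxygen double bond becomes a single bond: this pattern the step shares with the other members of its class, steps that start from one molecule, all from two public data sets, all recomputed alike. The class takes in which changing bonds share an atom and leaves out all else in a structure; in size the members go up to 10 non-hydrogen atoms.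

The reactant is an imide: N8 stands between two carbonyl groups, the acetyl group with C3 and O6 and the formyl group with C5. C3 bears a methyl group beside O6 and N8, and C5 bears one hydrogen and a second, doubly bonded oxygen. O6 has C3 as its only neighbour. The formyl group changes its place from nitrogen to oxygen. In the same step the new bond C5-O6 forms and N8-C5 breaks, N8-C3 rises to a double bond and C3-O6 drops to a single bond. At the saddle point C3, O6, C5 and N8 form a ring of four atoms. The product is an imidate with a formyl group on oxygen: O6 now links C3 to C5, and C3 bears the methyl group, O6 and the double bond to N8, which bears one methyl group.

Both barriers are electronic energies in the gas phase, counted from the minimum at the reactant end of the path, on geometries from B3LYP-D3(BJ)/def2-SVP. This step's barrier is 41.7 kcal/mol at B3LYP-D3(BJ)/def2-SVP and 39.9 kcal/mol at ωB97M-V/def2-TZVP: it moves by -1.8 kcal/mol. The class's own record, 122 steps computed alike: a median move of -1.3 kcal/mol, eight of ten from -2.6 kcal/mol to +2.0 kcal/mol: this step lies inside that span. Here the allowance outweighs the class's median move, -1.3 kcal/mol; the barrier at ωB97M-V/def2-TZVP of a next step computed alike is estimated by its barrier at B3LYP-D3(BJ)/def2-SVP with the class's median added, give or take 3.3 kcal/mol: eight of ten or more of the counted steps lay inside. If nothing is added, this step's barrier at B3LYP-D3(BJ)/def2-SVP is 1.8 kcal/mol off the one at ωB97M-V/def2-TZVP; the class's median added gives a sum of 40.4 kcal/mol, 0.5 kcal/mol away: within the allowance. This step is one of the 122 steps counted.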